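Exam question: for the step `C(OC(=O)C1N2[C@H]([C@H](C=1C)O)[C@@H:8]([C@H:7](C)[O:9][C:3](=[O:4])C)C2=O)OC(C(C)(C)C)=O>>[O:9]=[C:3](C)[OH:4].[C:8]1(=[CH:7]/C)/[C@H]2[C@H](C(=C(N2C1=O)C(=O)OCOC(=O)C(C)(C)C)C)O`, how high is the barrier, and how long are O9-C7 and C8-H8 in the transition state?

The forecaster could see the structures, the bonds that change, the level and the medium; it could see no number of the calculation. As drawn, the step is a loss of acetic acid from an acetate. The reactant holds a four-membered ring with a nitrogen and a carbonyl group. In the reactant, C8 belongs to that ring, bears H8 and is bonded to C7. C7 bears a methyl group and O9 of the acetate, and C3 carries O9 and the carbonyl oxygen O4. O4-H8 forms, and O9-C7 and C8-H8 break. C7-C8 becomes a double bond, C3-O4 becomes a single bond and C3-O9 becomes double.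

The forecaster pictured O4 reaching across to take H8 from C8. The forecaster assumed that the carbon-oxygen cleavage would be more advanced than the proton transfer, with partial positive charge on C7 and partial negative charge on the acetate. It reasoned that the methyl group on C7 should stabilise that charge and lower the barrier somewhat. The forecaster thought that H8 should be easier to remove because it stands alpha to the lactam carbonyl. The forecaster argued that the same carbonyl should disfavour the cleavage, and that forming the exocyclic double bond on the small ring should cost energy. It concluded that these effects should roughly cancel. The forecaster judged that the gas phase should offer no stabilisation of the charge separation. It expected entropy to change little, with the free energy barrier just below the electronic one. The forecaster expected O9-C7 to be greatly stretched at the transition state. It expected C8-H8 to be moderately stretched, with H8 a little closer to C8 than to O4.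

The source of the energies and coordinates is a neural network potential named OrbMol v2. The potential was built to copy ωB97M-V in def2-TZVPD. Each electronic energy carries a correction from a small network taught on related steps at the potential's target DFT level. Barriers start from the starting minimum, as gas-phase free energy (298 K and 1 atm, low modes after Grimme).

The overall balance of the step comes out as a 4.8 kcal/mol reaction energy from the first minimum to the last, where the products lie together as one complex. For the height of the climb, the calculation returns a barrier of 38.0 kcal/mol. The blind forecast of 43.0 kcal/mol for the barrier lies 5.0 kcal/mol over the calculated value. A single starting conformer lies behind the barrier.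

Bond orders are Wiberg's, computed with GFN2-xTB. The three bonds drawn as changing show O4-H8 with a bond order of 0.48 in the transition state, O9-C7 with a bond order of 0.43 and C8-H8 with a bond order of 0.33. By these bond orders C8-H8 is further broken than O9-C7, so the guess that the carbon-oxygen cleavage would lead did not hold. The bonds that change order show C3-O4 with a bond order of 1.37, C3-O9 with a bond order of 1.49 and C7-C8 with a bond order of 1.25.

For the carbon-oxygen bond that breaks, the optimised structures have an O9-C7 length of 1.45 Å at the start of the path and O9-C7 at 1.85 Å at the saddle. The guess of 2.15 Å for O9-C7 is 0.30 Å longer than the calculated value. For the new bond to O4, the computed values are O4-H8 at 1.18 Å at the saddle point and O4-H8 at 0.98 Å at the path's end. The carbon-hydrogen bond comes next, with C8-H8 of length 1.09 Å at the reactant end and C8-H8 at 1.44 Å at the saddle point. The guess of 1.30 Å for C8-H8 is 0.14 Å shorter than the calculated value. At the saddle H8 is closer to O4 than to C8, so the guess that it would lie closer to C8 did not hold. Not drawn is a hydrogen bond at the end, from the former H8 to a carbonyl oxygen. The drawing leaves out a hydrogen bond from a hydroxyl hydrogen to O4, present at the saddle point and at the end. The correction enters the electronic energy only, and the thermal terms are the potential's own.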